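Bonds to track in `C1CCN([C:1]2=[CH:7][CH2:4]C[CH2:8]2)C1>>C1CCN([C:1]2=[CH:8]C[CH:4]=[CH:7]2)C1.[H][H]`: H8-H4 forms, H8-C8 breaks and C4-H4 breaks. As drawn, from left to right, this step is a loss of dihydrogen from a five-membered ring (a 1,4-elimination across the ring). The molecule on the left is a cyclopentene ring joined through one ring carbon to the nitrogen of a pyrrolidine ring, and both rings are five-membered. Its carbocycle runs C1, C7, C4, an unlabelled methylene carbon, C8, and back to C1, with C1-C7 as the one double bond. C1 carries the nitrogen and no hydrogen, and C7 carries one hydrogen. C4 bears H4 and a second hydrogen; C8 bears H8 and a second hydrogen. The two hydrogens that leave sit on different carbons, and those carbons share no bond: the unlabelled methylene carbon stands between them on one side, C1 and C7 on the other. On the right stand two molecules. One is dihydrogen, with H8 bonded to H4. The other is a cyclopentadiene ring carrying the pyrrolidine ring on C1. C1-C7 drops to a single bond, C8-C1 rises to a double bond, and C7-C4 rises to a double bond. C8 and C4 each end up with one hydrogen, and the nitrogen sits on C1, an inner carbon of the diene chain C8, C1, C7, C4. By reaction energy is meant the difference between the separate, relaxed molecules of the two sides; the energies are electronic, in the gas phase; the geometries come from B3LYP-D3(BJ)/def2-SVP and stay the same at both levels. At B3LYP/def2-SVP this step's reaction energy is 31.7 kcal/mol; at B3LYP-D3(BJ)/def2-SVP it is 33.3 kcal/mol: the reaction energy shifts by +1.6 kcal/mol. For this class (210 counted steps), the same change of level shifts the reaction energy by +1.7 kcal/mol in the median, by +1.4 kcal/mol to +2.1 kcal/mol in eight of ten; this step, one of those counted, lies inside that span. For a further step of this class, add 1.7 kcal/mol to the value at B3LYP/def2-SVP, and the result estimates its reaction energy at B3LYP-D3(BJ)/def2-SVP, allowing 0.4 kcal/mol, as far as that span reaches from the median; it is the shift's spread that the margin measures: how near either level comes to the true value is another matter. Applied to this step, the rule turns 31.7 kcal/mol into 33.4 kcal/mol (plus 1.7 kcal/mol); the calculation at B3LYP-D3(BJ)/def2-SVP has 33.3 kcal/mol, 0.1 kcal/mol away, inside the margin.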